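I start with what hangs on each reacting atom in the drawing: `CCC(=O)c1ccc(/[N:2]=[CH:8]/[C:5](C)=[N+:1]=[N-:6])cc1>>CCC(=O)c1ccc(-[n:2]2[cH:8][c:5](C)[n:1][n:6]2)cc1`. As drawn, from left to right, this step is a ring closure of an alpha-diazoimine to a 1,2,3-triazole. N2, the imine nitrogen, carries the aryl ring, a benzene ring with a propanoyl group in the para position. C8, the imine carbon, carries one hydrogen and is bonded to N2 and C5. C5 is the diazo carbon, and it carries a methyl group. N1 is the central nitrogen of the diazo group and bears a formal plus charge. N6 is the end nitrogen of that group, bears a formal minus charge and has N1 as its sole neighbour. The atoms run in an open chain from N2 through C8, C5 and N1 to N6, with the imine nitrogen at one end and the diazo end nitrogen at the other. The one new bond is N2-N6, and it closes that chain. In the product, N2 has three neighbours: the aryl carbon, C8 and N6. The product's ring has five atoms, three of them nitrogen, and the drawing carries no formal charges. Written with alternating single and double bonds, the ring shows three changes of bond order from the open chain. N2-C8 drops to a single bond. C8-C5 rises to a double bond. C5-N1 drops to a single bond. One level serves throughout, B3LYP-D3(BJ)/def2-SVP, and the energies are electronic; nothing was optimised in a solvent model: the gas-phase geometries are kept, and the energy in such a model is computed on them as they are; as its zero a barrier has the minimum at the reactant end of the path. This step has a barrier of 6.7 kcal/mol in the gas phase and one of 7.5 kcal/mol in a conductor-like polarizable continuum model of acetonitrile: the change of medium shifts the barrier by +0.8 kcal/mol. Across the 39 steps counted in this class, the shift of the barrier has +0.8 kcal/mol as its median and +0.7 kcal/mol to +1.0 kcal/mol as the span of eight in ten; this step belongs to those counted and lies within that span. When a further step of the class is taken up, the estimate of the barrier in the conductor-like model of acetonitrile is the value in the gas phase plus 0.8 kcal/mol, the margin being 0.2 kcal/mol, the span's greatest distance from the median; the margin is as wide as the shift scatters in the class and says nothing of a model's accuracy. For the step at hand, 6.7 kcal/mol plus 0.8 kcal/mol gives 7.5 kcal/mol, the very value computed in the conductor-like model of acetonitrile, to the tenth; the barrier in the gas phase, left as it is, lies 0.8 kcal/mol from the value computed in the conductor-like model of acetonitrile.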